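`C[C:1]#[N+:7][CH2-:2].COC(=O)O[CH:4]=[CH2:5]`

Reading the groups at the reacting atoms straight off the drawing: C1 carries a methyl group, C2 is a methylene end, C4 carries one hydrogen and the oxygen of a methyl carbonate group, and C5 is a methylene end. The step as drawn is `C[C:1]#[N+:7][CH2-:2].COC(=O)O[CH:4]=[CH2:5]>>COC(=O)O[C@H:4]1[CH2:2][N:7]=[C:1](C)[CH2:5]1`. The step drawn here, read from left to right, is a 1,3-dipolar cycloaddition of a nitrile ylide to an alkene. The partner on the left, `[CH2-:2][N+:7]#[C:1]C`, is the nitrile ylide: C1 is joined by a triple bond to N7, which has the formal plus charge, and N7 is joined to C2, which has the formal minus charge. The other partner, `[CH2:5]=[CH:4]OC(=O)OC`, is methyl vinyl carbonate, with its alkene between C4 and C5. The product, `COC(=O)O[C@H:4]1[CH2:2][N:7]=[C:1](C)[CH2:5]1`, is a neutral five-membered cyclic imine. Going round its ring, the atoms are C4, C2, N7, C1 and C5. On the product side, C1-C5 forms as a new bond and C2-C4 forms as a new bond, and no bond is gone entirely. C4-C5 drops to a single bond. The link between N7 and C1, triple on the left, is drawn double on the right, and the formal charges on N7 and C2 are gone. C4 is a stereocentre, drawn with one configuration. Each reaction energy is taken between the separate, relaxed molecules of the two sides; all energies are electronic energies in the gas phase; one set of geometries, optimised at B3LYP-D3(BJ)/def2-SVP, serves both levels. For this step the calculation gives a reaction energy of -73.0 kcal/mol at B3LYP-D3(BJ)/def2-SVP and of -68.9 kcal/mol at B3LYP-D3(BJ)/def2-TZVP; that is a shift of +4.1 kcal/mol. In this class, with 262 steps counted, the same change of level shifts the reaction energy by +4.9 kcal/mol in the median, by +4.1 kcal/mol to +5.8 kcal/mol in eight of ten; this step is among those counted and lies at the lower end of that span. For a further step of this class, add 4.9 kcal/mol to its reaction energy at B3LYP-D3(BJ)/def2-SVP to estimate the one at B3LYP-D3(BJ)/def2-TZVP, allowing 0.9 kcal/mol, as far as that span reaches from the median; that margin is on the change of level alone. This step by the rule: -73.0 kcal/mol plus 4.9 kcal/mol comes to -68.1 kcal/mol, against -68.9 kcal/mol at B3LYP-D3(BJ)/def2-TZVP, a gap of 0.8 kcal/mol, inside the margin. On the same geometries the more reliable ωB97M-V/def2-TZVP gives this step a reaction energy of -80.5 kcal/mol.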